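Put yourself where the forecaster stood. It had the structures, the bonds that change, the level and the medium in front of it, and it had no number from the calculation. You start from the same drawing: `COC(=O)[C:6]#[N+:2][S-:9].c1coc([C:4]2=[CH:3]CCC2)c1>>COC(=O)[C:6]1=[N:2][S:9][C@@H:3]2CCC[C@:4]12c1ccco1`. The step drawn here, read from left to right, is a 1,3-dipolar cycloaddition of a nitrile sulfide to an alkene. Partner A is `COC(=O)[C:6]#[N+:2][S-:9]`, which bears N2, C6 and S9, and partner B is `[CH:3]1=[C:4](c2ccco2)CCC1`, which bears C3 and C4.

What can you read off that drawing? In partner A, C6 carries the ester group and a triple bond to N2, and N2 is bonded to the terminal S9. The drawing puts a formal plus charge on N2 and a formal minus charge on S9. In partner B, C3 and C4 share the double bond of a five-membered carbon ring, and C4 also carries a furyl group. The product tells you what must change: C6-C4 forms, S9-C3 forms, and a new five-membered ring closes through C6, N2, S9, C3 and C4. C4-C3 drops to a single bond, and C6-N2 is drawn double in the product.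

How would you reason from there? The forecaster reasoned that nitrile sulfides were high-energy, short-lived dipoles. It expected the ester group on C6 to lower the dipole's empty orbital. The furyl group on C4 should act as a donor toward C3, and the forecaster thought that this electronic match would favour the addition. Against that, the forecaster argued that C4 would become a quaternary centre, and it expected the C6-C4 contact to add some cost. The forecaster balanced these two effects and guessed one figure for the barrier.

And the two distances? Sulfur should be the soft, nucleophilic terminus, and C3 should be the accessible end of the double bond. The forecaster reasoned that S9-C3 would be relatively advanced, and it expected C6-C4 to trail at the furyl-bearing carbon. It also reasoned that carbon-sulfur bonds were intrinsically long, so S9-C3 should still be the longer distance in absolute terms. It guessed one distance for each contact.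

Where on the path should the transition state lie? The forecaster argued that turning a high-energy dipole into two sigma bonds and a ring should release a great deal of energy, so the transition state should lie early.

Now to the calculation, and a word on its terms: what follows is electronic energy at ωB97M-V/def2-TZVP on geometries from B3LYP-D3(BJ)/def2-SVP in the gas phase wherever nothing else is named, with each barrier counted from the separated molecules. How high is the climb? The calculation arrives at a 5.8 kcal/mol barrier in electronic energy above the separated molecules at ωB97M-V/def2-TZVP//B3LYP-D3(BJ)/def2-SVP in the gas phase. The blind forecast of 14.0 kcal/mol for the barrier in electronic energy above the separated molecules at ωB97M-V/def2-TZVP//B3LYP-D3(BJ)/def2-SVP in the gas phase lies 8.2 kcal/mol over the calculated value. The step as a whole carries a reaction energy in electronic energy between the separate, relaxed molecules of the two sides at ωB97M-V/def2-TZVP//B3LYP-D3(BJ)/def2-SVP in the gas phase that comes to -55.5 kcal/mol. Now look at the frontier orbitals of the two partners. The gap from the HOMO of partner A to the LUMO of partner B at B3LYP-D3(BJ)/def2-SVP, 5.8 eV, is larger than the gap from the HOMO of partner B to the LUMO of partner A at B3LYP-D3(BJ)/def2-SVP, 3.2 eV.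

How close have the reacting atoms come at the saddle point? The optimised structure has C6-C4 measuring 2.25 Å at the transition state. The forecast of 2.35 Å for C6-C4 is 0.10 Å longer than the calculated value and counts as a hit. The sulfur end of the new ring has S9-C3 measuring 2.67 Å. The forecast of 2.45 Å for S9-C3 is 0.22 Å shorter than the calculated value. For scale, the product shows C6-C4 measuring 1.54 Å at the product end of the path and S9-C3 measuring 1.86 Å.

You need one more convention for the next question: the charges are IAO charges and the bond orders are of Wiberg's kind, in the IAO basis, at B3LYP-D3(BJ)/def2-SVP. So how far have the new bonds come? The bond order of C6-C4 at the transition state, 0.27, and that of S9-C3, 0.30, are about the same. C6-C4 has covered 28% of the way to its product bond order at the transition state, and S9-C3 has covered 31% of the way to its product bond order. S9-C3 and C6-C4 are about equally far along at the transition state. On the other side of the ledger you find a C6-N2 bond order of 2.15 at the transition state and a C4-C3 bond order of 1.48. The path has a single stage, and the two forming bonds have made 30% of their change in bond order on average at the transition state. Where does that place the saddle point? The blind forecast that the transition state would be early holds: the transition state is early.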